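`C1CC1[CH2:7][OH:8].C[C:3](C(F)(F)F)=[O:1]>>C1CC1[CH:7]=[O:8].C[C@H:3](C(F)(F)F)[OH:1]`

`c1coc([CH2:7][OH:8])n1.C[C:3](C(F)(F)F)=[O:1]>>c1coc([CH:7]=[O:8])n1.C[C@H:3](C(F)(F)F)[OH:1]`

As drawn, from left to right, either reaction is an uncatalysed transfer of two hydrogens from an alcohol to a carbonyl group.

What stays the same in both reactions is the ketone, and that is the partner I look at to start with. Its carbonyl carbon C3 carries a methyl group and a trifluoromethyl group and is double-bonded to O1. The alcohol partner in each reaction has a carbon, C7, that bears two hydrogens, one of them H7, and the oxygen O8, which in turn bears H8. The bond changes are shared by the cyclopropyl member and the oxazol-2-yl member. H7-C3 and H8-O1 form, while H7-C7 and O8-H8 break. C3-O1 drops to a single bond, and C7-O8 rises to a double bond. The cyclopropyl member has a three-membered ring of carbons. The oxazol-2-yl member has a five-membered ring of three carbons, one oxygen and one nitrogen, attached through the carbon between oxygen and nitrogen. That ring is the one group that is changed, and it sits directly on C7, a reacting atom. The ketone ends up as a secondary alcohol, and the alcohol partner ends up as an aldehyde that keeps its ring on C7.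

A gap is called only where it is larger than 1.0 kcal/mol; for either member a barrier is the height above the separated molecules; no structure is optimised anew for either level: the geometries are those of B3LYP-D3(BJ)/def2-SVP; the barriers are given in electronic energy, in the gas phase.

The cyclopropyl member's barrier stands at 15.7 kcal/mol and the oxazol-2-yl member's at 19.6 kcal/mol at B3LYP-D3(BJ)/def2-SVP; between the two lies a gap of 3.9 kcal/mol, the cyclopropyl member being the lower.

At B3LYP-D3(BJ)/def2-TZVP one finds a barrier of 21.8 kcal/mol for the cyclopropyl member and of 25.7 kcal/mol for the oxazol-2-yl member: the two lie 3.9 kcal/mol apart, and the cyclopropyl member has the lower barrier.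

With the change of level the cyclopropyl member's barrier moves by +6.1 kcal/mol and the oxazol-2-yl member's by +6.1 kcal/mol: taken as the oxazol-2-yl member's barrier less the cyclopropyl member's, the gap is +3.9 kcal/mol before the change and after, the same to the tenth.

Taking the counted pairs of the class together, 250 pairs of 226 reactions, 5.5 kcal/mol is the median size of a barrier's move and 0.4 kcal/mol that of a gap's; eight of ten gaps move by 0.8 kcal/mol or less; the order that is called at B3LYP-D3(BJ)/def2-SVP, in 136 pairs, stands at B3LYP-D3(BJ)/def2-TZVP in 104, is turned round in none and is too close to call in 32; the count takes in this pair too.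

With a further pair of the class in view, the gap at B3LYP-D3(BJ)/def2-TZVP is usually found within 0.8 kcal/mol of the gap at B3LYP-D3(BJ)/def2-SVP; the barriers themselves move at least twice as far: 5.5 kcal/mol in the median against 0.4 kcal/mol; what is counted is what the change of level does to a pair's gap, not the error of either level.

Worked on this pair: a move of 0.0 kcal/mol, within the allowance of 0.8 kcal/mol; the pair's order holds: the cyclopropyl member has the lower barrier at B3LYP-D3(BJ)/def2-SVP and at B3LYP-D3(BJ)/def2-TZVP.

How often such an estimate holds was counted on some computed cases of the class; for further cases it may hold less often.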